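How high is the barrier for `c1ccc([C:4]#[N+:1][S-:5])cc1.CS[C:2]#[C:7]C>>CS[c:2]1[s:5][n:1][c:4](-c2ccccc2)[c:7]1C`, and what does its transition state look like?

The forecaster pictured a linear dipole at first sight, with the negative charge on S5 and an electrophilic carbon end at C4. Before we follow that thought, let us read the drawing together. As drawn, from left to right, this step is a 1,3-dipolar cycloaddition of a nitrile sulfide to an alkyne. Partner A is `[S-:5][N+:1]#[C:4]c1ccccc1`, which bears N1, C4 and S5, and partner B is `C[C:7]#[C:2]SC`, which bears C2 and C7. Two bonds form, C4-C7 and S5-C2. The phenyl group stands on C4, the methylthio group on C2 and a methyl group on C7. The product is a five-membered ring.

Now back to the forecaster, who had only these structures to go on. The forecaster reasoned that the methylthio group on C2 would push electron density onto C7. It reasoned that the methyl group on C7 would add a little further donation. The forecaster expected the main orbital interaction to run from the filled alkyne orbital at C7 to the empty dipole orbital at C4. C4-C7 should therefore be the shorter of the two new bonds at the transition state. The forecaster reasoned that S5-C2 should be long because sulfur would form bonds at longer distances than carbon.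

For the height of the barrier, the forecaster judged nitrile sulfides to be quite reactive dipoles. An electron-rich alkyne should suit an electrophilic carbon at C4. The forecaster expected the phenyl group to raise the barrier a bit by conjugating with the dipole. The methyl group on C7 should add some further cost against the phenyl side. The forecaster reasoned that the new ring would become aromatic and that the step should be strongly downhill. A step like that should have an early transition state.

Now let us see what the calculation says, taking one question at a time. The path runs in one stage, and the saddle point on it has a single imaginary frequency of 371i cm-1.

Begin with the new bond between the two carbons. The optimised structure has C4-C7 at 2.30 Å at the transition state, set against C4-C7 at 1.44 Å at the product end of the path. The blind forecast of 2.25 Å for C4-C7 at the transition state came out 0.05 Å too short, which counts as a hit.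

The bond to sulfur is next. Here the saddle point shows S5-C2 at 2.69 Å, and the path ends with S5-C2 at 1.74 Å at the product end of the path. The blind forecast of 2.55 Å for S5-C2 at the transition state came out 0.14 Å too short, which counts as a hit.

Lengths are one measure, and bond orders are another, so let me define them: by bond order is meant the Wiberg bond order in the IAO basis, by charge the IAO charge, at B3LYP-D3(BJ)/def2-SVP. The saddle point has a C4-C7 bond order of 0.24 at the transition state and an S5-C2 bond order of 0.23. The old multiple bonds of the two partners show a C4-N1 bond order of 2.17 and a C7-C2 bond order of 2.45. C4-C7 has covered 19% of the way to its product bond order, and S5-C2 has covered 20% of the way to its product bond order. The two forming bonds have made 19% of their change in bond order on average. The calculation also gives a synchronicity of 0.98 at the transition state. S5-C2 and C4-C7 are about equally far along at the transition state. The blind forecast that the transition state would be early holds: this is an early transition state.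

That brings us to energies, and you need one convention for them. Unless the sentence names something else, read every energy as electronic energy at ωB97M-V/def2-TZVP on geometries from B3LYP-D3(BJ)/def2-SVP in the gas phase and every barrier as measured from the complex of the two partners. On the orbital side, the gap from the HOMO of partner B to the LUMO of partner A at B3LYP-D3(BJ)/def2-SVP, 3.8 eV, is smaller than the gap from the HOMO of partner A to the LUMO of partner B at B3LYP-D3(BJ)/def2-SVP, 5.9 eV. Next, consider what it costs to bring each partner into shape. The electronic distortion energy of partner B at B3LYP-D3(BJ)/def2-SVP in the gas phase, 11.3 kcal/mol, is smaller than that of partner A, 14.5 kcal/mol. The 14.5 kcal/mol of electronic energy to distort partner A, the 11.3 kcal/mol of electronic energy to distort partner B and the electronic interaction energy of -16.2 kcal/mol between them add up to the barrier of 9.6 kcal/mol in electronic energy above the separated molecules at B3LYP-D3(BJ)/def2-SVP in the gas phase.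

That leaves the climb you asked about, which comes to a barrier of 18.3 kcal/mol in electronic energy above the complex of the two partners at ωB97M-V/def2-TZVP//B3LYP-D3(BJ)/def2-SVP in the gas phase. The blind forecast of 12.0 kcal/mol for the barrier in electronic energy above the complex of the two partners at ωB97M-V/def2-TZVP//B3LYP-D3(BJ)/def2-SVP in the gas phase came out 6.3 kcal/mol too low.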